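Notes on this step, starting from the drawing: `CC(=O)[c:8]1nc[cH:6][n:7][n:1]1.COC(=O)CC[C:5]#[CH:9]>>COC(=O)CC[c:5]1[c:8](C(C)=O)nc[cH:6][cH:9]1.[N:7]#[N:1]`. Partner A is `CC(=O)[c:8]1nc[cH:6][n:7][n:1]1`, which bears N1, C6, N7 and C8, and partner B is `[CH:9]#[C:5]CCC(=O)OC`, which bears C5 and C9. The ring of partner A is six-membered and holds three nitrogens. C8 carries the acetyl group and is bonded to N1 and to an unlabelled ring nitrogen. C6 carries a hydrogen and is bonded to N7, and N7 is bonded to N1. On partner B, C9 is the alkyne end with its hydrogen, and C5 carries a chain of two methylene groups ending in the methyl ester group. The step drawn here, read from left to right, is a Diels-Alder reaction of a triazine or pyridazine with an alkyne in which dinitrogen leaves in the same kinetic step. From the saddle point the path followed at this level leads down to the aromatic ring and dinitrogen and passes the bicyclic adduct's geometry without stopping at a minimum.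

From the drawing, C8-C5 and C6-C9 form, C8-N1 and N7-C6 break, and N1 and N7 leave as dinitrogen. Open questions: how long are these bonds at the saddle point, in what order do they change, and which partner gives electrons?

The saddle point has 2.36 Å for C8-C5 and 2.07 Å for C6-C9 and 1.38 Å for C8-N1 and 1.39 Å for N7-C6 at the transition state. For comparison, the ring of partner A starts with a C8-N1 distance of 1.34 Å at the reactant end of the path and an N7-C6 distance of 1.33 Å. How far has each bond come? Note that bond orders are Wiberg bond orders in the IAO basis and charges are IAO charges, at B3LYP-D3(BJ)/def2-SVP. The bond order of C8-C5 at the transition state, 0.26, is smaller than that of C6-C9, 0.40. Overall, the four forming and breaking bonds have made 20% of their change in bond order on average at the transition state, and the transition state is early.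

Now the sequence. Along the path C8-C5 changes before C8-N1, and along the path C6-C9 changes before N7-C6. Along the path N7-C6 and C8-N1 change together. The path runs in two stages through a single transition state, with no minimum between them.

Which bonds carry the motion across the saddle point? The structure has a single imaginary frequency of 469i cm-1. C6-C9 makes up 67% of the stretching of the four forming and breaking bonds in the imaginary mode, and C8-C5 makes up 30% of the stretching of the four forming and breaking bonds in the imaginary mode.

Electron flow next. Partner B has given up 0.10 e of charge at the transition state, and the gap from the HOMO of partner B to the LUMO of partner A at B3LYP-D3(BJ)/def2-SVP, 4.7 eV, is smaller than the gap from the HOMO of partner A to the LUMO of partner B at B3LYP-D3(BJ)/def2-SVP, 6.8 eV.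

On to the energies: unless the sentence names something else, read every energy as enthalpy at ωB97M-V/def2-TZVP on geometries from B3LYP-D3(BJ)/def2-SVP in the gas phase and every barrier as measured from the complex of the two partners. How high is the climb? The calculation gives a 26.7 kcal/mol barrier above the complex of the two partners, in enthalpy at ωB97M-V/def2-TZVP//B3LYP-D3(BJ)/def2-SVP in the gas phase.

What does it cost to bend each partner into shape? The electronic distortion energy of partner B at B3LYP-D3(BJ)/def2-SVP in the gas phase, 14.1 kcal/mol, is smaller than that of partner A, 21.4 kcal/mol. Opposite that cost stands an electronic interaction energy of -18.3 kcal/mol between the two distorted partners at the transition state at B3LYP-D3(BJ)/def2-SVP in the gas phase.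

Where does the step end? Its two ends are separated by a reaction energy that comes to -98.9 kcal/mol between the minima at the two ends of the path, in enthalpy at ωB97M-V/def2-TZVP//B3LYP-D3(BJ)/def2-SVP in the gas phase.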